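`CCC(=O)C(C)(C)[C:7]#[CH:2].C[S:6][OH:1]>>CCC(=O)C(C)(C)[C:7](=[CH2:2])[S@:6](C)=[O:1]`

`CC(C)(c1cccc(Cl)c1)[C:7]#[CH:2].C[S:6][OH:1]>>CC(C)(c1cccc(Cl)c1)[C:7](=[CH2:2])[S@@:6](C)=[O:1]`

As drawn, from left to right, either reaction is a syn addition of a sulfenic acid to an alkyne over five centres, giving the vinyl sulfoxide.

One group is swapped between the two reactions: the propanoyl member carries a propanoyl group at the spot where the 3-chlorophenyl member carries a 3-chlorophenyl group. Both alkynes are terminal, with C2 as the end carbon bearing its hydrogen and C7 as the inner alkyne carbon. C7 is bonded to a quaternary carbon with two methyl groups, and the swapped group hangs on that quaternary carbon. Note for later: the group stands on neither reacting carbon, but on the neighbour of C7. In the propanoyl member, that neighbour is bonded to a carbonyl carbon, giving a ketone with an ethyl group on its other side. In the 3-chlorophenyl member, it is bonded to a six-membered aromatic ring with chlorine meta to the point of attachment.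

The partner is the same in both: methanesulfenic acid, with a methyl group on S6, S6 bonded to O1, and O1 bearing H1. Two bonds form, C2-H1 and C7-S6, and one breaks, O1-H1. C2-C7 is drawn triple in the alkyne and double in the product. The sulfur-oxygen bond is drawn single in the acid and double in the product. Each product is a vinyl sulfoxide: C7 carries a terminal methylene, C2, and the sulfinyl sulfur S6, which bears the methyl group and O1.

No lower barrier is named where the two lie within 1.0 kcal/mol; one set of geometries, from B3LYP-D3(BJ)/def2-SVP, serves both levels; the zero of both barriers is the separated molecules; the barriers are given in electronic energy, in the gas phase.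

At B3LYP-D3(BJ)/def2-SVP the barrier is 4.8 kcal/mol for the propanoyl member and 3.2 kcal/mol for the 3-chlorophenyl member: the two lie 1.6 kcal/mol apart, and the 3-chlorophenyl member has the lower barrier.

At ωB97M-V/def2-TZVP the calculation gives 11.6 kcal/mol for the propanoyl member and 9.5 kcal/mol for the 3-chlorophenyl member; the gap is 2.1 kcal/mol, and the lower barrier is the 3-chlorophenyl member's.

The barriers move by +6.8 kcal/mol for the propanoyl member and by +6.3 kcal/mol for the 3-chlorophenyl member between B3LYP-D3(BJ)/def2-SVP and ωB97M-V/def2-TZVP; the gap between the two, counted as the 3-chlorophenyl member's barrier less the propanoyl member's, changes from -1.6 kcal/mol to -2.1 kcal/mol, by 0.5 kcal/mol.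

Over 212 counted pairs, made of 169 reactions of this class, a single barrier moves by a median of 6.2 kcal/mol, the gap of a pair by a median of 0.3 kcal/mol, signs left aside; eight of ten gaps stay within 0.6 kcal/mol; counted over the 99 pairs whose gap is called at B3LYP-D3(BJ)/def2-SVP: the same order at ωB97M-V/def2-TZVP in 91, the other order in none, too close to call in 8; this pair is among those counted.

Where a further pair of the class comes in, the gap at ωB97M-V/def2-TZVP is estimated as the gap at B3LYP-D3(BJ)/def2-SVP, plus or minus 0.6 kcal/mol in eight cases of ten; a barrier by itself moves by 6.2 kcal/mol in the median, at least twice as far as a gap (0.3 kcal/mol); none of these numbers says how accurate either level is.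

The gap of this pair moves by 0.5 kcal/mol, which lies within the 0.6 kcal/mol that covers eight cases of ten; the pair's order holds: the 3-chlorophenyl member has the lower barrier at B3LYP-D3(BJ)/def2-SVP and at ωB97M-V/def2-TZVP.

How often such an estimate holds was counted on some computed cases of the class; for further cases it may hold less often.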